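Which bonds change in `COC(=O)[C:3]1=[CH:8][C@H:2]2C[C@@H](c3ccoc3)[C@@H:9]1[O:7][C:1]2=O>>COC(=O)[C:3]1=[CH:9][C@H](c2ccoc2)C[CH:2]=[CH:8]1.O=[C:1]=[O:7]`, and what barrier does the step have? C2-C1 and C9-O7 have to break. The step drawn here, read from left to right, is a retro-Diels-Alder loss of carbon dioxide from the bicyclic adduct of a 2-pyrone and an alkene.

The reactant is a bicyclic lactone, and C2 and C9 are its bridgeheads, each bearing one hydrogen. Three bridges of two atoms join them. One bridge is the lactone unit: C2 is bonded to the carbonyl carbon C1, C1 to the ring oxygen O7, and O7 to C9. C1 also carries a doubly bonded oxygen. The second bridge is the alkene: C8, which bears one hydrogen, is bonded to C2, and C3, which bears the methyl ester group, is bonded to C9. The third bridge consists of a methylene carbon on C2 and, on C9, the carbon that bears the furan ring. The last two bridges and the bridgeheads make up a carbocycle of six ring atoms.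

O7-C1 rises to a double bond, and C1 departs with both its oxygens as carbon dioxide, `O=C=O`. C8-C3 drops to a single bond. C2-C8 rises to a double bond, and C3-C9 rises to a double bond. What is new in the product `COC(=O)[C:3]1=[CH:9][C@H](c2ccoc2)C[CH:2]=[CH:8]1` is a conjugated diene within the six-membered carbocycle, with the methyl ester group on its inner carbon C3, and with C2, C8 and C9 bearing one hydrogen each.

Both barriers start from the reactant at its lowest located minimum; B3LYP-D3(BJ)/def2-SVP, gas phase, is the level of geometries, harmonic frequencies and energies alike; in this class one molecule passes through the saddle point. A barrier with zero-point energy is the electronic barrier plus the change in the energy that vibrations retain at absolute zero. -2.7 kcal/mol: that is the correction of this step, whose barrier is 33.0 kcal/mol in electronic energy and 30.3 kcal/mol with zero-point energy. 413 steps of the class are counted: their median correction is -2.6 kcal/mol, and four of five run from -2.7 kcal/mol to -2.4 kcal/mol; this step's correction lies at the lower end of that range. A margin of 0.2 kcal/mol around the electronic barrier less 2.6 kcal/mol took in at least four in five of these steps: keep it for a further step. Tried on this step: 33.0 kcal/mol with 2.6 kcal/mol taken off comes to 30.4 kcal/mol; the calculation gives 30.3 kcal/mol: 0.1 kcal/mol off, inside the margin.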